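`CO[C:6]([C:1](C)=[CH2:2])=[CH2:9].[CH2:7]=[O:5]>>CO[C:6]1=[C:1](C)[CH2:2][O:5][CH2:7][CH2:9]1`

`CC[C:6]([C:1](C)=[CH2:2])=[CH2:9].[CH2:7]=[O:5]>>CC[C:6]1=[C:1](C)[CH2:2][O:5][CH2:7][CH2:9]1`

Each of the two reactions drawn here, read from left to right, is a hetero-Diels-Alder reaction of a diene with a heterodienophile.

The single change between the two structures is the group on C6: the methoxy member carries a methoxy group there, and the ethyl member an ethyl group. All else is common to both reactions. The diene runs C9, C6, C1, C2, with a methyl group on C1, and its partner is formaldehyde, whose carbon C7 is double-bonded to oxygen O5. Two bonds form: C9-C7 and C2-O5. C9-C6, C1-C2 and C7-O5 each drop to a single bond, and C6-C1 rises to a double bond, so no pair of atoms comes apart. C6 is an inner carbon of the diene and receives no new bond; the varied group thus sits next to C9, an atom that does. Each product is a six-membered ring containing one oxygen atom, with the varied group and the methyl group on the two carbons of its ring double bond.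

Both members' barriers are counted from the separated molecules; no structure is optimised anew for the other kind of energy: geometries and harmonic frequencies are those of B3LYP-D3(BJ)/def2-SVP; two barriers that lie 1.0 kcal/mol or less apart count as too close to call; the numbers compared are barriers at B3LYP-D3(BJ)/def2-SVP in the gas phase; the free energies are for 298.15 K, each molecule taken as an ideal gas at 1 atm; at the saddle point the two molecules move as one: of two molecules' translation and rotation only one molecule's is left, and the free energy counts that loss where the electronic energy does not.

The methoxy member's barrier stands at 15.3 kcal/mol and the ethyl member's at 16.7 kcal/mol in electronic energy; the methoxy member's is the lower by 1.4 kcal/mol.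

For the methoxy member the barrier in free energy is 29.1 kcal/mol, for the ethyl member it is 30.2 kcal/mol; the methoxy member's is the lower by 1.1 kcal/mol.

With the change of the kind of energy the methoxy member's barrier moves by +13.8 kcal/mol and the ethyl member's by +13.5 kcal/mol: the gap (the ethyl member's barrier less the methoxy member's) goes from +1.4 kcal/mol to +1.1 kcal/mol and so moves by 0.3 kcal/mol.

Across 509 counted pairs of 516 reactions in this class, 15.2 kcal/mol is the median size of a barrier's move and 0.4 kcal/mol that of a gap's; eight of ten gaps move by 0.7 kcal/mol or less; the order that is called in electronic energy, in 357 pairs, stands in free energy in 325, is turned round in none and is too close to call in 32; this pair is one of those counted.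

Should a further pair of this class come up, the estimate of the gap in free energy is the gap in electronic energy, to within 0.7 kcal/mol in eight cases of ten; against a gap's 0.4 kcal/mol, a barrier's own median move is 15.2 kcal/mol: twice as much or more; none of these numbers says how accurate the harmonic treatment is.

Here the gap moves by 0.3 kcal/mol, which is within the allowance of 0.7 kcal/mol; the methoxy member has the lower barrier in electronic energy and in free energy alike: the order holds.

How often such an estimate holds was counted on some computed cases of the class; for further cases it may hold less often.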